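How high is the barrier when an iridium hydride passes its hydrogen to an aryl ketone? Here is the step, drawn with its atom labels: `Cc1nc(Oc2ccccc2[C:7](C)=[O:6])c2ccccc2n1.[IrH+:4]<-1<-2<-3<-45(<-[c]6([c]4([c-]1(C)[c]3(C)[c]26C)C)C)<-[NH2:3]CC[N:2]5S(=O)(=O)c1ccc(cc1)C>>Cc1nc(Oc2ccccc2[C@H:7](C)[OH:6])c2ccccc2n1.[Ir+:4]<-1<-2<-3<-45(<-[c]6(C)[c]1([c-]4([c]3(C)[c]62C)C)C)[N:2](CC[NH:3]5)S(=O)(c1ccc(cc1)C)=O`. The step is the reduction of a carbonyl group by an iridium hydride and the amine bound beside it. The ketone is an acetyl group on a benzene ring, with C7 as the carbonyl carbon and O6 as its oxygen; the ring carbon beside the acetyl carries an oxygen that links to a methylquinazoline. Structures and energies were computed with OrbMol v2 (a neural network potential). In the starting complex Ir4 holds pentamethylcyclopentadienyl and a tosylated ethylenediamine. On that diamine N2 carries the tolylsulfonyl group and N3 carries H3, an ethane bridge joins them, and both sit on Ir4 alongside H4. The charges drawn on the metal and on its ring cancel, and the complex is neutral. By the drawing, C7-H4 and O6-H3 form, and Ir4-H4 and N3-H3 break. In the final drawing C7 holds the former H4, O6, a methyl group and the aryl ring, O6 holds the former H3, and Ir4 keeps its carbon ring and both nitrogens. At the start and at the end the two drawn molecules make up a single complex.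

The forecaster saw the structures, the type of step, the method and a remark on the start, but no number. The forecaster reasoned that the strongly donating ring made the hydride electron-rich, with Ir4-H4 polarised toward H4, while coordination and the sulfonyl group on N2 made N3-H3 acidic, a well-matched push-pull pair for the carbonyl. It took the start to be an encounter pair held by a hydrogen bond from N3-H3 to O6, which left the cost of bringing the partners together outside the barrier. It pictured a concerted but uneven transfer, with H4 reaching C7 ahead of the proton, which then followed almost without cost. The aryloxy group beside the acetyl seemed to make C7 more electrophilic yet crowd the approach, and the forecaster let these effects cancel. With only that hydrogen bond to steady the charges at the transition state, it committed to a modest barrier. The forecaster judged that pairing an alcohol with an amido complex, after the loss of the carbonyl and the strong hydride, left the step slightly uphill. At the transition state it pictured Ir4-H4 stretched only a little and C7-H4 still long, a fairly early crossing.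

OrbMol v2 imitates ωB97M-V/def2-TZVPD; a small network taught at that level on similar steps corrected its electronic energies. Zero-point energy is left out of the electronic energies. Gas-phase electronic energy is meant, counted from the starting minimum. The step takes a climb of 20.5 kcal/mol to the saddle point. The barrier is counted from a single conformer and arrangement of the partners, and a lower one may exist. On the barrier the forecaster named 10.0 kcal/mol, which is 10.5 kcal/mol too low. Counted from the start, the final form is 2.2 kcal/mol higher, which leaves an activation barrier of 18.3 kcal/mol for the way back. On end minus start the forecaster offered 4.0 kcal/mol, which is 1.8 kcal/mol too high.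

The hydride still bridges metal and carbon at the saddle point, nearer to carbon, while the proton is on the move. Take the hydride first: Ir4-H4 goes from 1.58 Å in the first minimum to 1.89 Å in the transition state. On Ir4-H4 at the saddle the forecaster said 1.72 Å, which is 0.17 Å too short. C7-H4 is 1.23 Å in the transition structure and 1.10 Å in the second minimum. On C7-H4 at the saddle the forecaster said 1.58 Å, which is 0.35 Å too long. The angle Ir4-H4-C7 is 149° at the saddle point. The proton comes next: N3-H3 passes from 1.02 Å in the first minimum to 1.18 Å at the transition state. The saddle-point length of O6-H3 is left out, as the method fixes it less well. In the second minimum O6-H3 is 0.97 Å. In the first minimum O6-C7 is 1.22 Å, at the transition state 1.33 Å, in the second minimum 1.42 Å. Ir4-N3 goes from 2.16 Å through 2.10 Å at the saddle to 1.93 Å. Ir4-N2 is 2.07 Å at the saddle point, against 2.11 Å in the first minimum and 2.05 Å in the second minimum.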